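`O=[N+]([O-])c1cccc([C@@H:5]2[CH2:6][CH:1]=[N:9]2)c1>>O=[N+]([O-])c1cccc(/[CH:5]=[N:9]/[CH:1]=[CH2:6])c1`

`Fc1ccc([C@@H:5]2[CH2:6][CH:1]=[N:9]2)cc1>>Fc1ccc(/[CH:5]=[N:9]/[CH:1]=[CH2:6])cc1`

Each of the two reactions drawn here, read from left to right, is a four-electron ring opening of a 1-azetine.

Same core in the 3-nitrophenyl member and the 4-fluorophenyl member: a four-membered ring of three carbons and one nitrogen. Going round it, C5 carries a hydrogen and the aryl group, C6 is a methylene carbon, C1 carries one hydrogen and is double-bonded to N9, and N9 closes the ring back to C5. In both reactions C6-C5 breaks, and nothing is drawn as forming. C6-C1 rises to a double bond. N9-C5 rises to a double bond. C1-N9 drops to a single bond. The one thing changed is the aryl group on C5, and C5 is an end of the breaking bond. The aryl ring is attached straight to that atom in both members. Its substituent sits further off: the 3-nitrophenyl member has a nitro group meta to the ring carbon bonded to C5, and the 4-fluorophenyl member has a fluorine para to that ring carbon. Each product is an open chain, with a terminal methylene at C6, then C1, then N9, then C5 bearing the aryl ring. C1 and the aryl ring are drawn trans across N9-C5.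

The kind of energy and the medium stay the same throughout: electronic energy, in the gas phase; a gap is called only where it is larger than 1.0 kcal/mol; the geometries come from B3LYP-D3(BJ)/def2-SVP for both levels; both members' barriers are counted from the reactant at its lowest located minimum.

For the 3-nitrophenyl member the barrier at B3LYP-D3(BJ)/def2-SVP is 26.7 kcal/mol, for the 4-fluorophenyl member it is 25.5 kcal/mol, a gap of 1.2 kcal/mol with the 4-fluorophenyl member as the lower.

At B3LYP-D3(BJ)/def2-TZVP one finds a barrier of 25.2 kcal/mol for the 3-nitrophenyl member and of 24.0 kcal/mol for the 4-fluorophenyl member: the 4-fluorophenyl member has the lower barrier, by 1.2 kcal/mol.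

The 3-nitrophenyl member's barrier moves by -1.5 kcal/mol from B3LYP-D3(BJ)/def2-SVP to B3LYP-D3(BJ)/def2-TZVP, the 4-fluorophenyl member's by -1.5 kcal/mol: taken as the 4-fluorophenyl member's barrier less the 3-nitrophenyl member's, the gap is -1.2 kcal/mol before the change and after, the same to the tenth.

Over 399 counted pairs, made of 336 reactions of this class, barriers move by 1.3 kcal/mol in the median, gaps by 0.3 kcal/mol, each taken without its sign; in eight of ten pairs the gap moves by 1.0 kcal/mol at most; 266 of the pairs have a gap that is called at B3LYP-D3(BJ)/def2-SVP: at B3LYP-D3(BJ)/def2-TZVP the order is kept in 243 of these, turned round in none and too close to call in 23; the count takes in this pair too.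

For a further pair of this class, the estimate of the gap at B3LYP-D3(BJ)/def2-TZVP is the gap at B3LYP-D3(BJ)/def2-SVP, to within 1.0 kcal/mol in eight cases of ten; against a gap's 0.3 kcal/mol, a barrier's own median move is 1.3 kcal/mol: twice as much or more; these numbers are on the change of level alone, not on how true either level is.

With 0.0 kcal/mol, the move of this pair's gap lies within the allowance of 1.0 kcal/mol; the order of the two holds, with the 4-fluorophenyl member the lower at B3LYP-D3(BJ)/def2-SVP as at B3LYP-D3(BJ)/def2-TZVP.

How often such an estimate holds was counted on some computed cases of the class; for further cases it may hold less often.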